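What sits on the reacting atoms can be read from `C[S@@:5](=[O:2])[C:1](C)(CCC=O)[CH3:3]>>C[S:5][OH:2].C[C:1](CCC=O)=[CH2:3]`. The step drawn here, read from left to right, is a sulfoxide syn elimination. On the left stands one molecule, a sulfoxide with S5 as its sulfur. S5 carries a methyl group, the doubly bonded oxygen O2 and the carbon C1, and it is drawn as a stereocentre. C1 bears no hydrogen: its four bonds run to S5, to the methyl carbon C3, to a second methyl group and to a chain of two methylene groups capped by an aldehyde. C3 holds three hydrogens, and H3 is the one among them that moves. Across the arrow, two bonds break and one forms. H3-C3 breaks and H3-O2 forms, which places H3 on the sulfoxide oxygen. C1-S5 breaks, and the one molecule becomes two. In the first of these, S5-O2 drops to a single bond, and S5 bears the methyl group and a hydroxyl group made of O2 and the former H3. In the second, an alkene, C3-C1 rises to a double bond, with C3 now a methylene end. Both barriers count from the reactant at its lowest located minimum, at B3LYP-D3(BJ)/def2-SVP, with geometries and harmonic frequencies of that level, as an ideal gas at 298.15 K and 1 atm; in this class one molecule passes through the saddle point. From electronic to Gibbs free energy a barrier adds three changes: zero-point energy, thermal enthalpy, and entropy times minus the temperature. The electronic barrier of this step, 25.4 kcal/mol, becomes 20.4 kcal/mol in free energy: the correction amounts to -5.0 kcal/mol. Taken alone the entropy term amounts to -1.1 kcal/mol; with one molecule, translation is kept and rotation nearly so, and what changes is vibration. 127 steps of the class are counted: their median correction is -4.1 kcal/mol, and four of five run from -5.0 kcal/mol to -3.4 kcal/mol; this step's correction lies at the lower end of that range. Expect a further step's barrier in free energy to be its electronic barrier less 4.1 kcal/mol, with a margin of 0.9 kcal/mol, as in at least four of five counted steps of the class. Applied here the rule yields 21.3 kcal/mol, the calculation 20.4 kcal/mol; that leaves 0.9 kcal/mol, which is inside the margin. With the geometries unchanged, a better level, ωB97M-V/def2-TZVP, gives this step an electronic barrier of 35.9 kcal/mol.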